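At the reactant end of the path stands an intact four-membered ring, `CN(C)C(=O)[C:9]1=[N:7][C@H:8](C)[CH2:6]1`. Its atoms are C9, N7, C8 and C6, in that order around the ring. C9 and N7 share the ring's one double bond, and C9 also carries the dimethylamide group. C8 carries a methyl group and one hydrogen and is a stereocentre. C6 is a methylene carbon that links C8 back to C9. The step under discussion, with the same labels on both sides, is `CN(C)C(=O)[C:9]1=[N:7][C@H:8](C)[CH2:6]1>>CN(C)C(=O)[C:9](=[CH2:6])/[N:7]=[CH:8]\C`.

The step drawn here, read from left to right, is a four-electron ring opening of a 1-azetine.

Reading the two sides against each other, C6-C8 breaks, so the ring opens. C6-C9 rises to a double bond, and C6 becomes a methylene end. N7-C8 rises to a double bond. C9-N7 drops to a single bond. All four ring bonds therefore take part. The open chain on the right runs C6, C9, N7, C8, with the dimethylamide group still on C9 and the methyl group still on C8.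

The drawn structures give the bonds involved. Open are the place of the transition state along the path, the height of the barrier, and the number of stages in which the bonds change. For what comes next, energies are given in electronic energy at B3LYP-D3(BJ)/def2-SVP in the gas phase, unless something else is named, and a barrier is counted from the minimum at the reactant end of the path. In the same way, bond orders are Wiberg bond orders in the IAO basis.

Where does the transition state lie? The transition state lies at 39% of the stretch of the path in which the bonds change. In the calculation, judged by how far the bond changes have come, the transition state is central. The bond to look at there is C6-C8, the one bond of the ring that is drawn as breaking: 39% into the stretch of the path in which the bonds change, the electronic energy at B3LYP-D3(BJ)/def2-SVP in the gas phase stands at 38.2 kcal/mol above the minimum at the reactant end of the path; C6-C8 is 2.16 Å long (bond order 0.54).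

How high is the barrier of this step? The calculation gives a 38.2 kcal/mol barrier in electronic energy above the minimum at the reactant end of the path at B3LYP-D3(BJ)/def2-SVP in the gas phase. Beside it stands a 41.0 kcal/mol barrier in electronic energy above the minimum at the reactant end of the path at ωB97M-V/def2-TZVP//B3LYP-D3(BJ)/def2-SVP in the gas phase.

In how many stages do the bonds change? Along the path the bonds change in one stage. And what of C6-C8 itself? C6-C8 reaches half of its change at 41% of the stretch of the path in which the bonds change.

Then C6-C8 is the bond to look at again: 96% into the stretch of the path in which the bonds change, the electronic energy at B3LYP-D3(BJ)/def2-SVP in the gas phase stands at 7.2 kcal/mol above the minimum at the reactant end of the path; C6-C8 is 2.70 Å long (bond order 0.08).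

At 96% of that stretch the path is not yet at its end: the energy there lies 10.7 kcal/mol above the minimum at the product end of the path. The calculated step has a reaction energy of -3.5 kcal/mol in electronic energy between the minima at the two ends of the path at B3LYP-D3(BJ)/def2-SVP in the gas phase.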